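`CC(=O)[C:5](=[O:6])[C@@H:9](C)[Si:8](C)(C)C`

C9 carries a hydrogen, a methyl group and the trimethylsilyl group, whose silicon is Si8. Its neighbour C5 is a carbonyl carbon with O6, and C5 also bears an acetyl group. The step as drawn is `CC(=O)[C:5](=[O:6])[C@@H:9](C)[Si:8](C)(C)C>>CC(=O)/[C:5]([O:6][Si:8](C)(C)C)=[CH:9]\C`.

Which bonds change? As drawn, from left to right, this step is a 1,3-shift of a silyl group from carbon to oxygen. Si8-C9 breaks and Si8-O6 forms. C5-O6 drops to a single bond and C9-C5 rises to a double bond.

How high should the climb be, judged from the structures alone? The forecaster pictured silicon bridging C9 and O6 in the transition state. It expected negative charge on C9 to spread over both carbonyl groups and so ease the shift, but that premise is mistaken: the acetyl group is cross-conjugated, and only the C5-O6 carbonyl can delocalise the charge. The forecaster reasoned that silicon would readily expand its coordination. The forecaster judged that a breaking carbon-silicon bond should still cost energy with no base to help.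

And should the step release energy? The forecaster argued that the silicon-oxygen bond should be much stronger than the silicon-carbon bond. It reasoned that this gain should exceed what would be lost in trading the carbon-oxygen pi bond for a carbon-carbon pi bond. The conjugated product was expected to add some further stabilisation. The step as a whole should run downhill.

What does the calculation make of the climb? Unless something else is named, an energy here is an electronic energy at ωB97M-V/def2-TZVP on geometries from B3LYP-D3(BJ)/def2-SVP in the gas phase, and a barrier is counted from the reactant at its lowest located minimum. The climb to the saddle point comes out as a 32.4 kcal/mol barrier in electronic energy above the reactant at its lowest located minimum at ωB97M-V/def2-TZVP//B3LYP-D3(BJ)/def2-SVP in the gas phase. The blind forecast of 28.0 kcal/mol for the barrier in electronic energy above the reactant at its lowest located minimum at ωB97M-V/def2-TZVP//B3LYP-D3(BJ)/def2-SVP in the gas phase lies 4.4 kcal/mol under the calculated value.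

From which point is the barrier counted? The path has a minimum at its reactant end, and this minimum gives a 29.2 kcal/mol barrier in electronic energy above the minimum at the reactant end of the path at ωB97M-V/def2-TZVP//B3LYP-D3(BJ)/def2-SVP in the gas phase.

What do other levels give on the same geometries? The barrier in electronic energy above the reactant at its lowest located minimum in the gas phase, always with the saddle point and the minima on both sides as optimised at B3LYP-D3(BJ)/def2-SVP, comes to 34.8 kcal/mol at B3LYP-D3(BJ)/def2-SVP, 36.3 kcal/mol at M06-2X/6-311+G(d,p), 33.3 kcal/mol at M06-2X/def2-TZVP and 32.4 kcal/mol at ωB97M-V/def2-TZVP. Two of those values can also be read as shifts from the first of them. Set against B3LYP-D3(BJ)/def2-SVP, M06-2X/6-311+G(d,p)//B3LYP-D3(BJ)/def2-SVP raises the barrier, counted from the reactant at its lowest located minimum, by 1.5 kcal/mol, both in electronic energy in the gas phase. In the same way, set against B3LYP-D3(BJ)/def2-SVP, M06-2X/def2-TZVP//B3LYP-D3(BJ)/def2-SVP lowers the barrier, counted from the reactant at its lowest located minimum, by 1.5 kcal/mol, both in electronic energy in the gas phase.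

Where does the step lead? The path ends with a reaction energy of -14.3 kcal/mol in electronic energy between the minima at the two ends of the path at ωB97M-V/def2-TZVP//B3LYP-D3(BJ)/def2-SVP in the gas phase. The same path also carries a reaction energy of -13.7 kcal/mol in electronic energy between the minima at the two ends of the path at B3LYP-D3(BJ)/def2-SVP in the gas phase. The calculation further has a reaction energy of -11.1 kcal/mol in electronic energy between the separate, relaxed molecules of the two sides at ωB97M-V/def2-TZVP//B3LYP-D3(BJ)/def2-SVP in the gas phase. The blind forecast of -15.0 kcal/mol for the reaction energy in electronic energy between the separate, relaxed molecules of the two sides at ωB97M-V/def2-TZVP//B3LYP-D3(BJ)/def2-SVP in the gas phase lies 3.9 kcal/mol under the calculated value.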